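`[H]/[N:4]=[C:8](\C)[N:3](N)[CH:1](C)C>>C/[C:8]([NH:4][CH:1](C)C)=[N:3]\N` Drawn out, this is an acetamidine whose substituted nitrogen bears an amino group and an isopropyl group, while the other nitrogen is a bare imine with one hydrogen. The isopropyl group changes nitrogen across the amidine carbon: C1-N4 forms and C1-N3 breaks. Of the old bond from the isopropyl carbon to the amino-bearing nitrogen and the new bond from that carbon to the imine nitrogen, which has come furthest at the transition state?

Reactant end of the path, transition state, product end: in that order, the Wiberg orders (IAO basis, at B3LYP-D3(BJ)/def2-SVP) of the bonds that change: C1-N4 0.01, 0.38, 0.98; C1-N3 0.95, 0.33, 0.00; N3-C8 1.14, 1.42, 1.70; C8-N4 1.77, 1.50, 1.16.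

C1 is the isopropyl methine carbon, with two methyl groups on it; N3 is the nitrogen it leaves and N4 the imine nitrogen it arrives at. According to the calculation, of the bonds that form or break, C1-N3, which breaks, has come furthest at the transition state, 66% of its change in bond order, and C1-N4, which forms, least, 38%. With the amidine carbon C8 between the two nitrogens, the reacting atoms form a ring of four atoms at the transition state.

The IAO charges on the labelled atoms, at B3LYP-D3(BJ)/def2-SVP, in e, again at the reactant end of the path, the transition state and the product end: C1 0.00, 0.05, 0.03; N3 -0.11, -0.28, -0.30; C8 0.26, 0.26, 0.23; N4 -0.54, -0.51, -0.34.

N3 sits between the amidine carbon and the amino group, and in the product it is the hydrazone-type nitrogen doubly bonded to C8. In the computed charges, among the labelled atoms N3 has become more negative by 0.17 e on the way to the transition state, more than any other. Taken together, the labelled atoms bear more charge, whatever its sign, at the transition state than at either end of the path. About half of the shift in charge on the labelled atoms is done by the transition state. The Wiberg orders of an atom's own changing bonds, summed at the reactant end of the path, then at the transition state, then at the product end: N3 (C1-N3 and N3-C8): 2.09, 1.75, 1.70, with a value at the transition state that is neither its lowest nor its highest by as much as 0.10.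

For moving the isopropyl group from N3 to N4 in this way, the calculation finds a barrier in electronic energy above the minimum at the reactant end of the path at ωB97M-V/def2-TZVP//B3LYP-D3(BJ)/def2-SVP in the gas phase that comes to 72.4 kcal/mol.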